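Bonds to make and break in `CO[C:1](=[O:3])[N-:6][N+:4]#[C:9]c1ccccc1Cl>>CO[c:1]1[o:3][c:9](-c2ccccc2Cl)[n:4][n:6]1`: C9-O3 has to form, and nothing has to break outright. The reactant is a nitrile imine, an open chain with C9, N4 and N6 in a row: C9 is triple-bonded to N4, N4 carries the formal plus charge and N6 the formal minus charge. C9 bears a chlorophenyl ring, with the chlorine on the ring carbon next to the one bonded to C9. N6 is bonded to the carbonyl carbon C1, and C1 holds the carbonyl oxygen O3 and a methoxy group. Read along the chain, the atoms run O3, C1, N6, N4, C9, with O3 and C9 at the two ends. O3 bonds to C9 and the chain closes. In the same step C1-O3 drops to a single bond, N6-C1 rises to a double bond and C9-N4 drops to a double bond. The product has a new five-membered ring of one oxygen, two nitrogens and two carbons, and it carries no formal charges. O3 now links C1 and C9.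

This reaction's class has a card (the numbers of one class's reactions, counted together), which rests on 31 reactions of our own computing; each is, as drawn, a ring closure of an N-acyl nitrile imine to a 1,3,4-oxadiazole; these reactions all start from a nitrile imine with a methoxycarbonyl group on the end nitrogen and a carbon group on the nitrile carbon. Energies are electronic energies at ωB97M-V/def2-TZVP//B3LYP-D3(BJ)/def2-SVP in the gas phase; a barrier counts from the minimum at the reactant end of the path. From 6.4 kcal/mol to 7.9 kcal/mol run the middle eight tenths of the card's barriers; the median of all is 7.0 kcal/mol. The card's test on itself: each member is left out in turn and given the median of the others; the mean absolute error is 0.6 kcal/mol, and 90% of the estimates lie within two kcal/mol. The card's estimate for this reaction, made without it, comes to 7.0 kcal/mol. For this reaction the calculation gives a barrier of 7.6 kcal/mol. This reaction's barrier falls inside the span of eight of ten of the card's barriers. Estimate and calculation lie 0.6 kcal/mol apart, the estimate too low; on the mean the card errs by 0.6 kcal/mol, so this miss is about as large. At the saddle point, C9-O3 measures 2.17 Å to 2.24 Å in eight of ten of the card's reactions, 2.23 Å by the card's estimate and 2.20 Å in the calculation.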